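`C1CC1[N+:9](=[CH2:5])[O-:3].CO/[CH:6]=[CH:2]/C`

What does the barrier of this exo saddle point come to, and how far does the figure move with the kind of energy, the level and the medium?

The ring in which the bonds change has five atoms, C5, N9, O3, C2 and C6, and the reaction as drawn shows them: `C1CC1[N+:9](=[CH2:5])[O-:3].CO/[CH:6]=[CH:2]/C>>CO[C@H:6]1[CH2:5][N:9](C2CC2)[O:3][C@@H:2]1C`. As drawn, from left to right, this step is a 1,3-dipolar cycloaddition of a nitrone to an alkene.

In the first reactant, N9 carries the cyclopropyl group, a double bond to C5, a single bond to O3 and a positive formal charge, while O3 carries the negative one. In the alkene, C6 bears the methoxy group and C2 the methyl group. Two bonds form, C5-C6 and O3-C2. C5-N9 drops to a single bond, and C6-C2 drops to a single bond. Several questions are open. How high does the saddle point stand above the separated molecules? Which figure belongs to each kind of energy? What do other levels give on the same geometries, and what does a solvent model do?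

To begin with, energies are given in electronic energy at ωB97M-V/def2-TZVP//B3LYP-D3(BJ)/def2-SVP in the gas phase and a barrier is counted from the separated molecules, unless something else is named. The calculation arrives at a barrier that comes to 17.1 kcal/mol in electronic energy above the separated molecules at ωB97M-V/def2-TZVP//B3LYP-D3(BJ)/def2-SVP in the gas phase.

The zero-point term is the next thing to include, and the saddle point then shows a barrier that comes to 17.7 kcal/mol in electronic energy with zero-point energy above the separated molecules at ωB97M-V/def2-TZVP//B3LYP-D3(BJ)/def2-SVP in the gas phase. The step to enthalpy brings a barrier that comes to 17.3 kcal/mol in enthalpy above the separated molecules at ωB97M-V/def2-TZVP//B3LYP-D3(BJ)/def2-SVP in the gas phase. Free energy comes next, as a barrier that comes to 30.0 kcal/mol in free energy (harmonic, 1 atm) above the separated molecules at ωB97M-V/def2-TZVP//B3LYP-D3(BJ)/def2-SVP in the gas phase. The treatment of the low modes then gives a barrier that comes to 30.6 kcal/mol in free energy (low modes after Grimme, 1 atm) above the separated molecules at ωB97M-V/def2-TZVP//B3LYP-D3(BJ)/def2-SVP in the gas phase.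

The standard state of a free energy for dissolved molecules is the reference concentration at which each species is counted, the molar scale taking the place of a fixed pressure. With that reference, the harmonic treatment gives a barrier that comes to 28.1 kcal/mol in free energy (harmonic, 1 M) above the separated molecules at ωB97M-V/def2-TZVP//B3LYP-D3(BJ)/def2-SVP in the gas phase. The low modes after Grimme give a barrier that comes to 28.8 kcal/mol in free energy (low modes after Grimme, 1 M) above the separated molecules at ωB97M-V/def2-TZVP//B3LYP-D3(BJ)/def2-SVP in the gas phase.

The next question concerns the level of theory. Keeping the structures of the saddle point and of the minima on both sides as B3LYP-D3(BJ)/def2-SVP gave them, the barrier in electronic energy above the separated molecules in the gas phase is 12.4 kcal/mol at B3LYP-D3(BJ)/def2-SVP, 17.2 kcal/mol at B3LYP-D3(BJ)/def2-TZVP, 11.4 kcal/mol at PBE0-D3(BJ)/def2-SVP, 19.3 kcal/mol at ωB97X-D/def2-TZVP and 17.1 kcal/mol at ωB97M-V/def2-TZVP. Taking the level of the geometries as reference, from B3LYP-D3(BJ)/def2-SVP to B3LYP-D3(BJ)/def2-TZVP//B3LYP-D3(BJ)/def2-SVP the barrier, counted from the separated molecules, rises by 4.8 kcal/mol; both barriers are in electronic energy in the gas phase. With the same reference, from B3LYP-D3(BJ)/def2-SVP to ωB97X-D/def2-TZVP//B3LYP-D3(BJ)/def2-SVP the barrier, counted from the separated molecules, rises by 6.9 kcal/mol; both barriers are in electronic energy in the gas phase.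

Solvent comes last, in two media with two continuum models each. For the first medium, going from the gas phase to a conductor-like polarizable continuum model of acetonitrile at B3LYP-D3(BJ)/def2-SVP, in electronic energy, raises the barrier, counted from the separated molecules, by 2.8 kcal/mol, and going from the gas phase to the SMD (solvation model based on density) continuum model of acetonitrile at B3LYP-D3(BJ)/def2-SVP, in electronic energy, raises the barrier, counted from the separated molecules, by 2.6 kcal/mol. For the second medium, going from the gas phase to a conductor-like polarizable continuum model of toluene at B3LYP-D3(BJ)/def2-SVP, in electronic energy, raises the barrier, counted from the separated molecules, by 1.5 kcal/mol, and going from the gas phase to the SMD (solvation model based on density) continuum model of toluene at B3LYP-D3(BJ)/def2-SVP, in electronic energy, raises the barrier, counted from the separated molecules, by 1.7 kcal/mol.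

Where does the step lead? The path ends at `CO[C@H:6]1[CH2:5][N:9](C2CC2)[O:3][C@@H:2]1C`, with the cyclopropyl group still on N9. The step has a -20.4 kcal/mol reaction energy in electronic energy between the minima at the two ends of the path at B3LYP-D3(BJ)/def2-SVP in the gas phase. It also has a -26.3 kcal/mol reaction energy in electronic energy between the minima at the two ends of the path at ωB97M-V/def2-TZVP//B3LYP-D3(BJ)/def2-SVP in the gas phase. Endo and exo go by the alkene's methyl group here, and not by its ether group.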